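`CC(=O)/[CH:8]=[N+:2](/C)[O-:4].COC[CH:6]=[CH2:1]`

What happens to the barrier of this nitrone cycloaddition when the group on C6 of the alkene changes from methoxymethyl to acetyl(methyl)amino?

Let us start with the drawings. The nitrone is `CC(=O)/[CH:8]=[N+:2](/C)[O-:4]`: C8 carries an acetyl group and is doubly bonded to N2, and N2 carries a methyl group and O4. The first alkene is `COC[CH:6]=[CH2:1]`. C1 is a bare methylene end, and C6 carries the methoxymethyl group, whose ether oxygen stands one carbon away from C6. The second alkene is `CC(=O)N(C)[CH:6]=[CH2:1]`. Its C1 is the same methylene end, and the nitrogen of the acetyl(methyl)amino group sits directly on C6. In both reactions C8-C6 and O4-C1 form, C6-C1 drops to a single bond, and C8-N2 drops to a single bond. The change therefore sits on an atom that gains a bond.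

The forecaster reasoned that the acetyl group would pull electron density out of the nitrone. It reasoned that the nitrogen lone pair on C6 would raise the filled orbital of the double bond. The forecaster expected that pairing to bring stronger orbital overlap and charge transfer to the second member. The forecaster judged that joining the donor-bearing C6 to C8 would blunt that advantage. The larger amide group should also weigh against it. The forecaster concluded that the acetyl(methyl)amino member would have the lower barrier; it also guessed the size of the gap.

For the energies, unless something else is named, barriers are counted from the separated molecules and given in electronic energy, in the gas phase, at ωB97M-V/def2-TZVP//B3LYP-D3(BJ)/def2-SVP. The blind forecast that the acetyl(methyl)amino member would have the lower barrier does not hold: the barrier in electronic energy above the separated molecules at ωB97M-V/def2-TZVP//B3LYP-D3(BJ)/def2-SVP in the gas phase for the methoxymethyl member, 12.0 kcal/mol, is lower than that for the acetyl(methyl)amino member, 16.5 kcal/mol. On the size of the gap, the blind forecast of 2.0 kcal/mol for the gap by which the acetyl(methyl)amino member would lie below the other, both barriers taken in electronic energy above the separated molecules at ωB97M-V/def2-TZVP//B3LYP-D3(BJ)/def2-SVP in the gas phase, came out 6.5 kcal/mol too large. Put as one change on C6, the barrier in electronic energy above the separated molecules at ωB97M-V/def2-TZVP//B3LYP-D3(BJ)/def2-SVP in the gas phase of the acetyl(methyl)amino member lies 4.5 kcal/mol above that of the methoxymethyl member.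

Now let us look inside each transition state. Charges are IAO charges and bond orders are Wiberg bond orders in the IAO basis, at B3LYP-D3(BJ)/def2-SVP. Start with C8-C6, the new bond at the atom that carries the change. The two members are about the same in the share of its change in bond order that C8-C6 has made, the charge on C8, the charge on O4 and the charge on C1, all at the transition state. Next comes the other new bond, O4-C1: the share of its change in bond order that O4-C1 has made at the transition state of the acetyl(methyl)amino member, 50%, is larger than that at the transition state of the methoxymethyl member, 42%. At the transition state of the methoxymethyl member, O4-C1 and C8-C6 are about equally far along. C6 itself is the next place to look: the charge on C6 at the transition state of the acetyl(methyl)amino member, -0.07 e, is more positive than that at the transition state of the methoxymethyl member, -0.17 e. As for the position on the path, the transition state is central in both members.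

The two paths end in the five-membered rings `COC[C@@H]1CON(C)[C@@H]1C(C)=O` and `CC(=O)[C@H]1[C@@H](N(C)C(C)=O)CON1C`. For that end of the step, the reaction energy in electronic energy between the separate, relaxed molecules of the two sides at ωB97M-V/def2-TZVP//B3LYP-D3(BJ)/def2-SVP in the gas phase for the methoxymethyl member, -34.7 kcal/mol, is lower than that for the acetyl(methyl)amino member, -26.5 kcal/mol. One more pair of barriers remains: the barrier in electronic energy above the separated molecules at B3LYP-D3(BJ)/def2-SVP in the gas phase for the acetyl(methyl)amino member, 11.4 kcal/mol, is higher than that for the methoxymethyl member, 6.2 kcal/mol.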